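`COc1ccc([C:2]2=[CH:8][C:10](=[O:4])[C:5](=[O:3])[O:1]2)cc1`

The reactant carries a para-methoxyphenyl group on C2, the ring carbon that also holds the ring oxygen O1 and the doubly bonded C8, and the one substituent of C8 outside the ring is a hydrogen. Next to C8 stands C10, a ketone carbon bearing O4, and next to C10 stands C5, a carbonyl carbon bearing O3. The reaction as drawn is `COc1ccc([C:2]2=[CH:8][C:10](=[O:4])[C:5](=[O:3])[O:1]2)cc1>>COc1ccc([C:2]([CH:8]=[C:10]=[O:4])=[O:1])cc1.[C-:5]#[O+:3]`. As drawn, from left to right, this step is a loss of carbon monoxide from a furan-2,3-dione to an alpha-oxoketene.

The five-membered ring of the reactant holds one oxygen and four carbons, in the sequence O1, C2, C8, C10, C5, and the ring closes through the bond from C5 to O1. C5 and C10 are adjacent carbonyl carbons, and O1 is the oxygen of a cyclic ester, with C5 as its carbonyl carbon. C5 has three heavy-atom neighbours, O1, O3 and C10. Two bonds break, O1-C5 and C5-C10, and both belong to C5. The ring opens at these two places, and C5 departs with O3 as carbon monoxide, in which C5-O3 is a triple bond. No new bond joins atoms that were apart in the reactant. In the same step, O1-C2 rises to a double bond, which makes C2 an aryl ketone carbon. C8-C2 drops to a single bond, and C10-C8 rises to a double bond. C8 keeps its hydrogen and now stands between the new ketone carbon C2 and the ketene carbon C10, which bears O4.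

The geometries come from B3LYP-D3(BJ)/def2-SVP; the barriers, electronic energies in the gas phase, count from the reactant at its lowest located minimum. 29.2 kcal/mol at B3LYP-D3(BJ)/def2-SVP, 28.7 kcal/mol at ωB97M-V/def2-TZVP: this step's barrier moves by -0.5 kcal/mol between the two. Eight of ten of the 219 steps of its class computed alike show a move between -2.4 kcal/mol and +0.3 kcal/mol, with a median of -0.5 kcal/mol: this step lies inside that span. The class's median move, -0.5 kcal/mol, is small: what counts on a next step of this class computed alike is the allowance: the barrier at B3LYP-D3(BJ)/def2-SVP with the median added came within 1.9 kcal/mol of the barrier at ωB97M-V/def2-TZVP in eight of ten or more of these steps. On this step itself 29.2 kcal/mol with the median added gives 28.7 kcal/mol, 0.0 kcal/mol from the 28.7 kcal/mol at ωB97M-V/def2-TZVP: within that allowance.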